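`C[Si](C)(C)C[C:7]1=[CH:5][O:9][C:8]1(C)C>>C[Si](C)(C)C[C:7](=[C:8](C)C)[CH:5]=[O:9]`

`C[C:8]1(C)[O:9][CH:5]=[C:7]1C(=O)C(F)(F)F>>C[C:8](C)=[C:7](C(=O)C(F)(F)F)[CH:5]=[O:9]`

The pair shown is made of two reactions of a single class: from left to right as drawn, a four-electron ring opening of a 2H-oxete each time.

The single change between the two structures is the group on C7: a (trimethylsilyl)methyl group in the (trimethylsilyl)methyl member, a trifluoroacetyl group in the trifluoroacetyl member. The first is attached to C7 through its methylene carbon, which also bears the silicon; the second is attached through its carbonyl carbon, which also bears the trifluoromethyl group. The left-hand side of each reaction is a four-membered ring of one oxygen and three carbons. Around that ring the atoms run O9, C5, C7, C8, with a hydrogen on C5 and two methyl groups on C8. The right-hand side of each reaction is an open chain, with an aldehyde group at C5. The bond changes are the same in both members. O9-C8 is lost. C5-C7 drops to a single bond. O9-C5 rises to a double bond, and C7-C8 rises to a double bond. The changed group stands directly on an atom whose bonds change, on both sides: on the left-hand side C7 is a ring atom in the double bond to C5, and on the right-hand side C7 is an open-chain atom in the double bond to C8.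

Reactants and products keep the structures optimised at B3LYP-D3(BJ)/def2-SVP, at whichever level their energy is computed; the four reaction energies are electronic energies, computed for the gas phase; either member's reaction energy is a difference between the reactant and the product, each at its lowest located minimum: right-hand side less left-hand side; a difference of 1.0 kcal/mol or less is too close to call; above that, the lower reaction energy is the more negative or less positive one.

For the reaction energy at M06-2X/def2-TZVP the calculation returns -20.1 kcal/mol for the (trimethylsilyl)methyl member and -11.0 kcal/mol for the trifluoroacetyl member; the (trimethylsilyl)methyl member's reaction energy is the lower of the two, by 9.1 kcal/mol.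

Taken at ωB97M-V/def2-TZVP, the reaction energy is -19.5 kcal/mol in the (trimethylsilyl)methyl member's case and -10.4 kcal/mol in the trifluoroacetyl member's; the (trimethylsilyl)methyl member's reaction energy is the lower of the two, by 9.1 kcal/mol.

Subtracting the (trimethylsilyl)methyl member's reaction energy from the trifluoroacetyl member's gives the energy of a formal exchange: the trifluoroacetyl member's reaction forwards, the (trimethylsilyl)methyl member's backwards.

The shifts from M06-2X/def2-TZVP to ωB97M-V/def2-TZVP are +0.6 kcal/mol (the (trimethylsilyl)methyl member) and +0.6 kcal/mol (the trifluoroacetyl member); the difference is +9.1 kcal/mol both times: unchanged to the tenth.

For this class the count runs over 368 pairs, which draw on 264 reactions: by size, reaction energies shift by 0.3 kcal/mol in the median and differences change by 0.4 kcal/mol; eight in ten differences change by no more than 0.8 kcal/mol; for the 296 pairs that can be ranked at M06-2X/def2-TZVP, the ranking at ωB97M-V/def2-TZVP is the same in 280, reversed in none and too close to call in 16; this pair is part of that count.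

If a further pair from the class is to be judged, the difference at M06-2X/def2-TZVP is kept as the estimate at ωB97M-V/def2-TZVP, with 0.8 kcal/mol either way covering eight cases out of ten; the lower member stays the lower in 280 of 296 pairs that can be ranked; in this class one reaction energy alone shifts no more than a difference changes: 0.3 kcal/mol against 0.4 kcal/mol in the median; whether either level is right in itself, these counts do not say.

The rule holds exactly here: the difference is the same to the tenth at both settings; at M06-2X/def2-TZVP as at ωB97M-V/def2-TZVP, the lower reaction energy belongs to the (trimethylsilyl)methyl member.

How often such an estimate holds was counted on some computed cases of the class; for further cases it may hold less often.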